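For `N[C:2](N)=[CH:5][CH:7]=O>>N[CH:2](N)[CH:5]=[C:7]=O`, C2-H7 forms and C7-H7 breaks. The bonds that change in this step: a carbon-hydrogen bond forms, a carbon-hydrogen bond breaks, a carbon-carbon single bond becomes a double bond and a carbon-carbon double bond becomes a single bond; the members of its class, steps that start from one molecule, drawn from a public data set and recomputed here, share this pattern. The sorting looks at the changing bonds and at which of them share an atom, at nothing beyond in the molecule; the members hold up to 8 non-hydrogen atoms.

The reactant, `N[C:2](N)=[CH:5][CH:7]=O`, is an aldehyde on a chain of three carbons. C7 is the aldehyde carbon and bears the carbonyl oxygen and H7. C5, in the middle of the chain, bears one hydrogen, is joined to C7 by a single bond and to C2 by a double bond. C2, at the other end, bears two amino groups, both on the same carbon. H7 has to cross from C7 to C2, from one end of the chain to the other, with C5 between them. At the saddle point the reacting atoms C2, C5, C7 and H7 form a ring of four atoms. C7-C5 rises to a double bond and C2-C5 drops to a single bond. The product, `N[CH:2](N)[CH:5]=[C:7]=O`, is a ketene: C7 now has double bonds to oxygen and to C5 and bears no hydrogen, and C2 now bears the former H7 beside its two amino groups.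

Both barriers count from the minimum at the reactant end of the path, at B3LYP-D3(BJ)/def2-SVP in the gas phase, with geometries and harmonic frequencies of that level; in this class one molecule passes through the saddle point. Vibrations keep half a quantum each even at absolute zero: the zero-point energy; its change on the way to the saddle point goes into the barrier. This step's barrier is 56.9 kcal/mol in electronic energy and 53.5 kcal/mol with zero-point energy: a correction of -3.4 kcal/mol. In the 194 steps counted for this class the median correction is -4.1 kcal/mol, four in five from -4.6 kcal/mol to -3.4 kcal/mol; this step's correction lies at the upper end of that range. With only the electronic barrier of a further step in hand: take off 4.1 kcal/mol, keep 0.7 kcal/mol as margin; at least four of five counted steps lay inside. The rule's answer for this step is 52.8 kcal/mol, the calculated barrier 53.5 kcal/mol; they part by 0.7 kcal/mol: inside the margin.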